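How close can someone get to the barrier and the transition state of this step from the drawn structures alone?

Start with what the forecaster could see, and what it could not. It had the structures, the bonds that change, the level and the medium in front of it, and it had no number of the calculation. You can stand in the same place, so read the step as drawn: `FC(F)(F)[C:6]([CH:4]=[CH2:3])=[CH2:9].O=C[C:8](F)=[CH2:1]>>O=C[C@@:8]1(F)[CH2:9][C:6](C(F)(F)F)=[CH:4][CH2:3][CH2:1]1`. The step drawn here, read from left to right, is a Diels-Alder reaction. Partner A is `[CH2:3]=[CH:4][C:6](=[CH2:9])C(F)(F)F`, which bears C3, C4, C6 and C9, and partner B is `[CH2:1]=[C:8](F)C=O`, which bears C1 and C8.

Let us walk through the atoms before anything else. The trifluoromethyl group sits on C6, and C8 carries fluorine and the formyl group. C3 and C9 are the two ends of the four-carbon chain of partner A, and C1 is the methylene end of partner B. Two bonds form, C3-C1 and C9-C8, and the product holds a six-membered ring. C4-C6 rises to a double bond. C3-C4 drops to a single bond, C6-C9 drops to a single bond and C1-C8 drops to a single bond.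

That much anyone can read off the page. What comes next is the forecaster's reasoning, told as it ran. The forecaster reasoned that the trifluoromethyl group would draw density away from the diene and make it a poor donor. The forecaster reasoned that partner B would be electron-poor too, with the aldehyde and fluorine both on C8. The forecaster concluded that both partners would be pulling density away. It expected little donor-acceptor stabilisation at the transition state and therefore a barrier above that of a plain diene with a plain enal.

The forecaster expected the two new bonds to be unequal. The forecaster reasoned that C8 would be the weaker site for early bonding, with fluorine and the aldehyde on it. It expected C9-C8 to lag and to stay long. It expected C3-C1 to lead and to be the shorter bond, with a terminal methylene at C1 and the diene end remote from the trifluoromethyl group at C3. The forecaster concluded that the leading bond would still be far from its final length and that the lagging bond would be barely engaged. It expected an early transition state for that reason.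

Now we turn to the calculation, one item at a time, with the energy first. Unless something else is named, barriers are counted from the separated molecules and given in electronic energy, in the gas phase, at ωB97M-V/def2-TZVP//B3LYP-D3(BJ)/def2-SVP. Across the whole step, the calculation finds a -52.4 kcal/mol reaction energy between the separate, relaxed molecules of the two sides, in electronic energy at ωB97M-V/def2-TZVP//B3LYP-D3(BJ)/def2-SVP in the gas phase. For the climb to the transition state, level after level on the same structures (the saddle point and the minima on both sides, from B3LYP-D3(BJ)/def2-SVP), the barrier in electronic energy above the separated molecules in the gas phase reads 9.5 kcal/mol at B3LYP-D3(BJ)/def2-SVP, 15.4 kcal/mol at M06-2X/def2-TZVP, 9.8 kcal/mol at PBE0-D3(BJ)/def2-TZVP, 13.9 kcal/mol at ωB97X-D/def2-SVP and 16.4 kcal/mol at ωB97M-V/def2-TZVP. The blind forecast of 23.0 kcal/mol for the barrier in electronic energy above the separated molecules at ωB97M-V/def2-TZVP//B3LYP-D3(BJ)/def2-SVP in the gas phase was 6.6 kcal/mol too high.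

Look next at what each partner pays to reach its transition-state shape. The electronic distortion energy of partner B at B3LYP-D3(BJ)/def2-SVP in the gas phase, 9.3 kcal/mol, is smaller than that of partner A, 16.6 kcal/mol. The two distorted partners then meet with an electronic interaction energy of -16.4 kcal/mol between the two distorted partners at the transition state at B3LYP-D3(BJ)/def2-SVP in the gas phase. The 16.6 kcal/mol of electronic energy to distort partner A, the 9.3 kcal/mol of electronic energy to distort partner B and the electronic interaction energy of -16.4 kcal/mol between them add up to the barrier of 9.5 kcal/mol in electronic energy above the separated molecules at B3LYP-D3(BJ)/def2-SVP in the gas phase.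

The frontier orbitals come next, taken between the two partners. The gap from the HOMO of partner A to the LUMO of partner B at B3LYP-D3(BJ)/def2-SVP, 4.9 eV, is smaller than the gap from the HOMO of partner B to the LUMO of partner A at B3LYP-D3(BJ)/def2-SVP, 6.1 eV.

Changing the medium is a further probe of the same barrier. At B3LYP-D3(BJ)/def2-SVP, in electronic energy, the SMD (solvation model based on density) continuum model of acetonitrile in place of the gas phase lowers the barrier, counted from the separated molecules, by 2.0 kcal/mol. At B3LYP-D3(BJ)/def2-SVP, in electronic energy, the SMD (solvation model based on density) continuum model of toluene in place of the gas phase lowers the barrier, counted from the separated molecules, by 1.1 kcal/mol.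

Now for the geometry, taking the two new bonds separately. The optimised structure has C3-C1 measuring 2.09 Å at the transition state. The forecast of 2.18 Å for C3-C1 was 0.09 Å too long, which counts as a hit. The other new bond shows C9-C8 measuring 2.49 Å. The forecast of 2.42 Å for C9-C8 was 0.07 Å too short, which counts as a hit. For scale, the product carries C3-C1 measuring 1.53 Å at the product end of the path and C9-C8 measuring 1.52 Å.

Bonding comes next, and here charges are IAO charges and bond orders are Wiberg bond orders in the IAO basis, at B3LYP-D3(BJ)/def2-SVP. The bond order of C3-C1 at the transition state, 0.45, is larger than that of C9-C8, 0.22. Among the other bonds of partner A, the optimised structure has C4-C6 with a bond order of 1.32 at the transition state, C3-C4 with a bond order of 1.47 and C6-C9 with a bond order of 1.55. Partner B contributes C1-C8 with a bond order of 1.42. On charge, partner A has given up 0.08 e of charge at the transition state, and partner B has taken up 0.08 e of charge at the transition state.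

Last comes the position of the transition state on the path. The path has a single stage. C3-C1 stands at 44% of its change in bond order at the transition state, and C9-C8 stands at 23% of its change in bond order. C3-C1 is further along than C9-C8 at the transition state. The calculation assigns the step a synchronicity of 0.68 at the transition state. The two forming bonds have made 33% of their change in bond order on average at the transition state. The blind forecast that the transition state would be early holds: the transition state is early.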